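Which bonds have to be made and which broken in `C[C:7](=O)[O:5]/[CH:4]=[C:1](/C1OCCO1)[C:2](C)=[O:6]>>C[C:7](=O)[O:6]/[C:2](C)=[C:1](/C1OCCO1)[CH:4]=[O:5]`?

The step drawn here, read from left to right, is a 1,5-shift of an acyl group between the two oxygens of an enol ester of a 1,3-dicarbonyl compound.

O6-C7 has to be made and O5-C7 has to be broken. Both bonds belong to C7, the carbonyl carbon of the acetyl group. The methyl group and the carbonyl oxygen on C7 are the same on both sides of the reaction.

What stands between the two oxygens? Three carbons link them: C4, C1 and C2. The chain from O5 to O6 therefore runs over five atoms, and C7 is attached to one end of it in the reactant and to the other end in the product.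

What does each atom of that chain bear in the reactant? O5 joins C7 to C4. C4 carries one hydrogen and is doubly bonded to C1. C1 is bonded to C2 and also carries a dioxolane ring, attached through the carbon between the ring's two oxygens. That ring has five members, three carbons and two oxygens, and none of its bonds changes in the drawn reaction. C2 is a ketone carbon with a methyl group and a double bond to O6. As drawn, O5 and C2 stand on the same side of the double bond at C1.

Which other bonds change within the chain? C1-C4 drops to a single bond. C2-C1 rises to a double bond. O6-C2 drops to a single bond. C4-O5 rises to a double bond.

What is new in the product? O6 now bears the acetyl group and links it to C2, an enol carbon that keeps its methyl group. C4 is now an aldehyde carbon, with its hydrogen and with O5 as its carbonyl oxygen. As drawn, O6 and C4 stand on the same side of the new double bond at C1.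

In this class one molecule passes through the saddle point; level, geometries and harmonic frequencies: B3LYP-D3(BJ)/def2-SVP; an ideal gas, 298.15 K, 1 atm; barriers count from the reactant at its lowest located minimum. A Gibbs free energy of activation adds to the electronic barrier the changes in zero-point energy, thermal enthalpy and, times minus the temperature, entropy. In electronic energy 13.0 kcal/mol, in free energy 13.3 kcal/mol: this reaction's correction comes to +0.3 kcal/mol. One molecule keeps its translation and nearly all its rotation: the entropy term alone comes to +1.4 kcal/mol. 213 reactions of the class are counted: their median correction is +0.7 kcal/mol, and four of five run from -0.2 kcal/mol to +1.6 kcal/mol; here it lies inside that range. Adding 0.7 kcal/mol to the electronic barrier of each of these reactions gave the one in free energy to within 0.9 kcal/mol in at least four cases in five: the margin to keep. Here: 13.0 kcal/mol plus 0.7 kcal/mol makes 13.7 kcal/mol, against 13.3 kcal/mol computed: 0.4 kcal/mol apart, inside the margin.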